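`CC(C)C1([S@@H+:3][SiH2-:6])CC1`

The molecule holds a cyclopropane ring, and one ring carbon carries an isopropyl group. The other two ring atoms are methylene groups. The ring carbon with the isopropyl group also holds the sulfur atom S3. S3 bears a formal positive charge and has two further neighbours: the hydrogen H3 and the silicon atom Si6. Si6 bears a formal negative charge and carries two hydrogens of its own besides. The reaction as drawn is `CC(C)C1([S@@H+:3][SiH2-:6])CC1>>CC(C)C1([S:3][SiH3:6])CC1`.

The step drawn here, read from left to right, is a shift of a hydrogen from sulfur to silicon in the Lewis adduct of a silylene with a single thiol molecule, the second half of the insertion into the S-H bond, computed in the gas phase.

On the right of the arrow the former H3 stands on Si6, which now carries three hydrogens, and neither S3 nor Si6 bears a formal charge. Si6-H3 forms and S3-H3 breaks. S3 and Si6 stay bonded to each other in both drawings, and every bond of the ring and of the isopropyl group is drawn alike on both sides. H3 has to pass between two directly bonded atoms, so S3, Si6 and H3 are the atoms to watch.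

Following H3 across takes two yardsticks, one for energy and one for bonds. Unless the sentence names something else, read every energy as electronic energy at B3LYP-D3(BJ)/def2-SVP in the gas phase and every barrier as measured from the minimum at the reactant end of the path. Throughout, bond orders are Wiberg bond orders in the IAO basis. The path has a single stage.

Where does the transition state lie? The transition state lies at 60% of the stretch of the path in which the bonds change. Look at the two bonds to H3 there, Si6-H3 and S3-H3: 60% of the way along the stretch of the path in which the bonds change, the electronic energy at B3LYP-D3(BJ)/def2-SVP in the gas phase lies 14.1 kcal/mol above the minimum at the reactant end of the path; Si6-H3 measures 1.65 Å (bond order 0.54), S3-H3 measures 1.62 Å (0.43).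

With that place on the path fixed, the height of the pass comes next. How high is the barrier that H3 has to cross? The calculation gives a barrier of 14.1 kcal/mol in electronic energy above the minimum at the reactant end of the path at B3LYP-D3(BJ)/def2-SVP in the gas phase. Beside it stands a barrier of 18.4 kcal/mol in electronic energy above the minimum at the reactant end of the path at ωB97M-V/def2-TZVP//B3LYP-D3(BJ)/def2-SVP in the gas phase.

The bonds at the saddle point can also be graded as a pair. Is this transition state early, central or late? At the transition state the two forming and breaking bonds stand, on average, at 57% of their change in bond order; under 40% counts as early and over 60% as late, so it is central; the per cent of the stretch measures something else, the place on the way.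

One more place on the path remains to be read, with the same two bonds to H3 in view. Which lengths and bond orders do Si6-H3 and S3-H3 show towards the close of the stretch? 91% of the way along the stretch of the path in which the bonds change, the electronic energy at B3LYP-D3(BJ)/def2-SVP in the gas phase lies 8.8 kcal/mol above the minimum at the reactant end of the path; Si6-H3 measures 1.51 Å (bond order 0.84), S3-H3 measures 1.97 Å (0.13). At 91% of that stretch the path is not yet at its end: the energy there lies 54.3 kcal/mol above the minimum at the product end of the path. The step has a reaction energy that comes to -45.5 kcal/mol in electronic energy between the minima at the two ends of the path at B3LYP-D3(BJ)/def2-SVP in the gas phase.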